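Take the two molecules as drawn, and start with what sits on each reacting atom. Here is the nitrone, `CC[N+:3](=[CH2:7])[O-:2]`. N3 carries the ethyl group and a formal positive charge. O2 is bonded to N3 and carries a formal negative charge. C7 is a methylene end, double-bonded to N3 and bearing two hydrogens. Here is the alkyne, `C[C:6]#[C:1]c1ccco1`. C6 and C1 are joined by a triple bond; C6 carries a methyl group, and C1 carries a furan ring.

So what is the fork? The nitrone offers two ends, C7 and O2, the alkyne offers two carbons, C6 and C1, and you can pair them in two ways. Path 1 is `CC[N+:3](=[CH2:7])[O-:2].C[C:6]#[C:1]c1ccco1>>CC[N:3]1[CH2:7][C:6](C)=[C:1](c2ccco2)[O:2]1`: C7-C6 forms, and O2-C1 forms. Path 2 is `CC[N+:3](=[CH2:7])[O-:2].C[C:6]#[C:1]c1ccco1>>CC[N:3]1[CH2:7][C:1](c2ccco2)=[C:6](C)[O:2]1`: C7-C1 forms, and O2-C6 forms. Either way you get a ring of five atoms holding N3, O2, C7, C6 and C1. C7-N3 drops to a single bond on both paths, and the bond between C6 and C1 goes from triple as drawn in the alkyne to double as drawn in the ring. What differs is the placing of the groups: path 1 puts the furan-bearing carbon on O2, and path 2 puts the methyl-bearing carbon there.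

What would you expect from the structures alone? The forecaster reasoned that the furan ring would polarize the alkyne. It expected the larger orbital coefficient at C6, and it thought that any positive character would be best carried at C1. The forecaster judged that O2 would be the electron-rich end of the nitrone and that C7 would be the electrophilic end. It reasoned that this matching would pair C7 with C6 and O2 with C1. The forecaster also thought that the ethyl group on N3 would stand in the way of the furan ring on path 2. The forecaster expected that path 1 would have the lower barrier, and it guessed a size for the gap between the two.

Here the level is ωB97M-V/def2-TZVP//B3LYP-D3(BJ)/def2-SVP in the gas phase, energies are told in electronic energy and a barrier is measured from the separated molecules, save where something else is named. On the order of the two barriers: the blind forecast that path 1 would have the lower barrier does not hold: the barrier in electronic energy above the separated molecules at ωB97M-V/def2-TZVP//B3LYP-D3(BJ)/def2-SVP in the gas phase on path 1, 15.8 kcal/mol, is higher than that on path 2, 11.1 kcal/mol. The blind forecast of 2.5 kcal/mol for the gap by which path 1 would lie below the other, both barriers taken in electronic energy above the separated molecules at ωB97M-V/def2-TZVP//B3LYP-D3(BJ)/def2-SVP in the gas phase, came out 7.2 kcal/mol too large.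

Where does that leave the two paths? The barrier in electronic energy above the separated molecules at ωB97M-V/def2-TZVP//B3LYP-D3(BJ)/def2-SVP in the gas phase of path 2 lies 4.7 kcal/mol below that of path 1, and path 2 is favoured over path 1, of the paths computed.

Now follow each path to its saddle point. In both transition states the reacting atoms form a ring of five atoms. How far have the new bonds come there? Bond orders are Wiberg bond orders in the IAO basis, at B3LYP-D3(BJ)/def2-SVP. On path 1, C7-C6 has made 39% of its change in bond order at the transition state of path 1, and O2-C1 has made 23% of its change in bond order. C7-C6 is further along than O2-C1 at the transition state of path 1. Then path 2: C7-C1 has made 33% of its change in bond order at the transition state of path 2, and O2-C6 has made 29% of its change in bond order. C7-C1 and O2-C6 are about equally far along at the transition state of path 2.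

Set the two side by side, and you find that the mean share of their change in bond order that the two forming bonds have made at the transition state of path 1, 31%, and that at the transition state of path 2, 31%, are about the same. As for position along the path, the transition state is early in both paths. And how evenly do the two forming bonds move on each path? The synchronicity at the transition state of path 1, 0.74, is smaller than that at the transition state of path 2, 0.94.

Past the saddle point the ring closes. What does each path come to in the end? The reaction energy in electronic energy between the separate, relaxed molecules of the two sides at ωB97M-V/def2-TZVP//B3LYP-D3(BJ)/def2-SVP in the gas phase on path 2, -52.7 kcal/mol, is lower than that on path 1, -49.6 kcal/mol.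

And the barriers from the method that gave the geometries? The barrier in electronic energy above the separated molecules at B3LYP-D3(BJ)/def2-SVP in the gas phase on path 2, 6.3 kcal/mol, is lower than that on path 1, 9.6 kcal/mol.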